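Groups at the reacting atoms, straight off the drawing: `FC(F)(F)[C:8]#[N+:5][S-:4].c1csc([CH:6]=[O:2])c1>>FC(F)(F)[C:8]1=[N:5][S:4][C@@H:6](c2cccs2)[O:2]1`. On the side of `FC(F)(F)[C:8]#[N+:5][S-:4]`, C8 carries the trifluoromethyl group and has a triple bond to N5. The three fluorines stand on the carbon attached to C8, one bond out from the reacting atoms. N5 has a formal plus charge and stands between C8 and S4. S4 is the terminal atom, with a formal minus charge and no further group. On the side of `[O:2]=[CH:6]c1cccs1`, C6 is an aldehyde carbon: it bears one hydrogen and a thiophene ring, joined at the ring carbon next to the ring sulfur. O2 is the carbonyl oxygen and carries no further group.

As drawn, from left to right, this step is a 1,3-dipolar cycloaddition of a nitrile sulfide to a carbonyl group.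

Now the bookkeeping of bonds. C8-O2 is a new bond, joining the nitrile carbon to the carbonyl oxygen. S4-C6 is the other new bond, joining the terminal sulfur to the aldehyde carbon. That is the one orientation drawn: oxygen goes to the carbon bearing the trifluoromethyl group, sulfur goes to the carbon bearing the thiophene ring. C8-N5 drops to a double bond. O2-C6 drops to a single bond. No bond breaks as drawn, and the nitrogen-sulfur link is single on both sides of the arrow.

Closing both new bonds gives `FC(F)(F)[C:8]1=[N:5][S:4][C@@H:6](c2cccs2)[O:2]1`. The product holds a five-membered ring of one oxygen, one sulfur, one nitrogen and two carbons. Walking round it from C8, the atoms run N5, S4, C6, O2 and back to C8. The formal charges of the starting nitrile sulfide are gone: the product is drawn neutral. C8 now has the trifluoromethyl group, a double bond to N5 and a single bond to O2. C6 now bears S4, O2, its hydrogen and the thiophene ring, four different groups, and it is drawn with one defined configuration. The thiophene ring and the trifluoromethyl group pass through the step unchanged as drawn.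

Energies are electronic, at B3LYP-D3(BJ)/def2-SVP in the gas phase, counted from the complex of the two partners; how far a bond has come means the share made of its change in Wiberg bond order between the path's two ends. The step has a barrier of 8.6 kcal/mol and a reaction energy of -24.8 kcal/mol. At the saddle point C8-O2 measures 1.89 Å (bond order 0.35) and S4-C6 measures 2.82 Å (bond order 0.24). The 60 steps of its class, computed alike, have a median of 32% for how far the two forming bonds have come at the saddle point, and eight of ten lie between 29% and 34%; here it is 29% on the mean: this step lies at the lower edge of that span, within a point of its end. Of these steps the half with a reaction energy of -23.5 kcal/mol or under has its saddle points at a median of 31%, the other half at 32%: within a point of each other: in this class the two halves do not part; this step is of the more downhill half. Three classes computed alike, in the order of their median reaction energies, each with that median and with the median of how far the bonds have come at its saddle points: 214 steps of the kind a retro-Diels-Alder loss of dinitrogen from the bicyclic adduct of an azine and an alkene: -35.3 kcal/mol, 39%; this step's own class, 60 steps: -23.5 kcal/mol, 32%; 278 steps of the kind a loss of dinitrogen from a 2,5-disubstituted tetrazole to a nitrile imine: +19.6 kcal/mol, 68%. On a next step of this step's class allow for 3 points to either side of the class's median: eight of ten or more of its steps lie within that. For steps of this kind the more reliable ωB97M-V/def2-TZVP puts the reaction energy about 13 kcal/mol lower than B3LYP-D3(BJ)/def2-SVP does, which would make it about -38 kcal/mol for this step. At ωB97M-V/def2-TZVP the median reaction energy for this step's class would be about -36 kcal/mol in place of -23.5 kcal/mol.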